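Notes on one swapped group. Both reactions start from the same molecule, `C[C:3]#[N+:6][CH2-:2]`, which has a methylene end at C2 and a methyl group on C3. Only the alkene differs. The cyclopropyl member runs `C[C:3]#[N+:6][CH2-:2].C[C:5](C1CC1)=[CH2:4]>>C[C:3]1=[N:6][CH2:2][CH2:4][C@:5]1(C)C1CC1`, and the ethoxy member runs `C[C:3]#[N+:6][CH2-:2].CCO[C:5](C)=[CH2:4]>>CCO[C@@:5]1(C)[C:3](C)=[N:6][CH2:2][CH2:4]1`.

In each alkene, C4 is a bare methylene end and C5 carries a methyl group plus the varied group. The cyclopropyl group is a three-membered carbon ring; the ethoxy group is an oxygen carrying an ethyl chain. Each one is attached straight to C5, so the change sits directly on a reacting atom, and C4 is its neighbour. Two bonds form: C3-C5 at the substituted carbon and C2-C4 at the methylene end. C5-C4 drops to a single bond. In both products C3 is double-bonded to N6, and C5 keeps its methyl group and the varied group.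

Open questions. How high is the barrier for each member? At the transition state, does the swap touch only the bond at C5, or C2-C4 as well? Where does each step end?

Energies first. Unless something else is named, an energy here is an electronic energy at ωB97M-V/def2-TZVP on geometries from B3LYP-D3(BJ)/def2-SVP in the gas phase, and a barrier is counted from the separated molecules. From the cyclopropyl member to the ethoxy member the barrier in electronic energy above the separated molecules at ωB97M-V/def2-TZVP//B3LYP-D3(BJ)/def2-SVP in the gas phase goes up by 3.5 kcal/mol, from 8.3 kcal/mol to 11.8 kcal/mol.

Now the transition states, one for each member. By bond order is meant the Wiberg bond order in the IAO basis, by charge the IAO charge, at B3LYP-D3(BJ)/def2-SVP. The transition state is early in both members. Start with the bond at the changed carbon: how far has C3-C5 come in each member, set against C2-C4? At the transition state of the cyclopropyl member, C2-C4 and C3-C5 are about equally far along, and at the transition state of the ethoxy member, C2-C4 and C3-C5 are about equally far along. The two members are about the same in the share of its change in bond order that C3-C5 has made, the share of its change in bond order that C2-C4 has made, the charge on C3 and the charge on C2, all at the transition state.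

What remains is the charge on the two alkene carbons. At C5, the carbon holding the swapped group, the charge on C5 at the transition state of the ethoxy member, 0.20 e, is more positive than that at the transition state of the cyclopropyl member, 0.02 e. Then its neighbour: the charge on C4 at the transition state of the cyclopropyl member, -0.34 e, is more positive than that at the transition state of the ethoxy member, -0.40 e.

Now the end of the step. The reaction energy in electronic energy between the separate, relaxed molecules of the two sides at ωB97M-V/def2-TZVP//B3LYP-D3(BJ)/def2-SVP in the gas phase for the ethoxy member, -72.4 kcal/mol, is higher than that for the cyclopropyl member, -76.4 kcal/mol.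

For a second view of the two barriers, the barrier in electronic energy above the separated molecules at B3LYP-D3(BJ)/def2-SVP in the gas phase for the cyclopropyl member, 5.3 kcal/mol, is lower than that for the ethoxy member, 8.8 kcal/mol.

Does the charge on C4 at the transition state go along with the barrier in this pair?

In this pair the lower barrier in electronic energy above the separated molecules at ωB97M-V/def2-TZVP//B3LYP-D3(BJ)/def2-SVP in the gas phase goes with the less negative charge on C4 at the transition state.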